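Bonds to make, starting from `c1ccc([C:9]#[N+:1][S-:2])cc1` and `COC[C:5]#[CH:8]`: C9 and S2 of the phenyl-bearing molecule each have to pick up one alkyne carbon, and the alkyne offers C5 or C8. No bond breaks outright: C9-N1 and C5-C8 are drawn triple and both end up inside the new ring. Labels to keep straight: N1 sits between C9 and S2, the phenyl group hangs on C9, C5 carries the methoxymethyl group and C8 carries the hydrogen.

Two bonds form on either path, and the only choice is which alkyne carbon goes to which end. On the path called substituted carbon at sulfur, S2-C5 and C9-C8 form: `c1ccc([C:9]#[N+:1][S-:2])cc1.COC[C:5]#[CH:8]>>COC[c:5]1[s:2][n:1][c:9](-c2ccccc2)[cH:8]1`. On the path called substituted carbon at carbon, S2-C8 and C9-C5 form: `c1ccc([C:9]#[N+:1][S-:2])cc1.COC[C:5]#[CH:8]>>COC[c:5]1[c:9](-c2ccccc2)[n:1][s:2][cH:8]1`. Products to keep in view: `COCc1cc(-c2ccccc2)ns1` and `COCc1csnc1-c1ccccc1`, each a five-membered ring with sulfur bonded to nitrogen. In the first, a ring carbon bearing hydrogen stands between the methoxymethyl and phenyl groups; in the second, those groups sit on neighbouring ring carbons.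

Conventions for bonds and charges come in here: charges are IAO charges and bond orders are Wiberg bond orders in the IAO basis, at B3LYP-D3(BJ)/def2-SVP. Open questions now. How far have the two new bonds come at each transition state? How high is each barrier? Which pairing has the smaller barrier, and by how much? Where do the two transition states differ in charge?

Bonds go down in the notes ahead of energies. In the optimised saddle structure for the pairing of S2 with C5, C9-C8 stands at 20% of its change in bond order at the transition state of the substituted carbon at sulfur path, and S2-C5 stands at 17% of its change in bond order. Swapping the alkyne ends, C9-C5 stands at 19% of its change in bond order at the transition state of the substituted carbon at carbon path, and S2-C8 stands at 21% of its change in bond order. For that second pair, S2-C8 and C9-C5 are about equally far along at the transition state of the substituted carbon at carbon path. As for where the saddle points stand, the transition state is early in both paths.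

Now the heights. Unless something else is named, an energy here is an electronic energy at ωB97M-V/def2-TZVP on geometries from B3LYP-D3(BJ)/def2-SVP in the gas phase and a barrier is counted from the separated molecules. With that settled, from the substituted carbon at carbon path to the substituted carbon at sulfur path the barrier in electronic energy above the separated molecules at ωB97M-V/def2-TZVP//B3LYP-D3(BJ)/def2-SVP in the gas phase goes down by 1.5 kcal/mol, from 10.8 kcal/mol to 9.3 kcal/mol. The verdict of the calculation on these two: the substituted carbon at sulfur path is favoured over the substituted carbon at carbon path, of the paths computed.

What separates the two transition states? C9 takes a new bond on both paths. Looking at that atom, the charge on C9 at the transition state of the substituted carbon at carbon path, 0.11 e, and that at the transition state of the substituted carbon at sulfur path, 0.12 e, are about the same. Sulfur and the alkyne carbons come next. The calculation has S2 with a charge of 0.02 e at the transition state of the substituted carbon at sulfur path, next to C5 with a charge of -0.03 e and C8 with a charge of -0.26 e. Across the fork it has S2 with a charge of 0.04 e at the transition state of the substituted carbon at carbon path, next to C5 with a charge of -0.10 e and C8 with a charge of -0.21 e.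

Then the two product rings, each set against the separated starting pair. The reaction energy in electronic energy between the separate, relaxed molecules of the two sides at ωB97M-V/def2-TZVP//B3LYP-D3(BJ)/def2-SVP in the gas phase on the substituted carbon at carbon path, -87.1 kcal/mol, and that on the substituted carbon at sulfur path, -87.4 kcal/mol, are about the same. Final entry, to read beside the gap above: the barrier in electronic energy above the separated molecules at B3LYP-D3(BJ)/def2-SVP in the gas phase on the substituted carbon at sulfur path, 5.3 kcal/mol, is lower than that on the substituted carbon at carbon path, 7.1 kcal/mol.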